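`C[C@@H:9]1[CH:6]=[C:2](C(F)(F)F)[CH2:1][C:8]1=[O:5]>>C/[CH:9]=[CH:6]\[C:2](C(F)(F)F)=[CH2:1].[C-:8]#[O+:5]`

`C[C@@H:9]1[CH:6]=[C:2](Cl)[CH2:1][C:8]1=[O:5]>>C/[CH:9]=[CH:6]\[C:2](Cl)=[CH2:1].[C-:8]#[O+:5]`

Taken from left to right as drawn, the one reaction is a cheletropic loss of carbon monoxide from a cyclic ketone to a diene and so is the other.

Both the trifluoromethyl member and the chloro member have one molecule on the left-hand side, with a five-membered ring made up of C8, C9, C6, C2 and C1, and two separate molecules on the right-hand side, an open-chain diene and carbon monoxide. On the left-hand side C8 is the ketone carbon, double-bonded to O5 and joined within the ring to C9, which bears a methyl group, and to the methylene carbon C1; C6 and C2 share the ring's double bond. On the right-hand side the ring is gone. C9-C8 breaks and C1-C8 breaks, so C8 and O5 stand alone as carbon monoxide, and C8-O5 rises to a triple bond. In the four-carbon chain of the diene, C9-C6 rises to a double bond, C2-C1 rises to a double bond, and C6-C2 drops to a single bond. The one group changed from member to member is the substituent on C2: a trifluoromethyl group in the trifluoromethyl member, a chlorine atom in the chloro member. On each side it sits on C2 itself, an atom whose two ring bonds change, and next to C1, one of the two atoms that lose their bond to C8.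

Either member's reaction energy is a difference between the separate, relaxed molecules of the two sides: right-hand side less left-hand side; gas phase and electronic energy are common to the four reaction energies; at neither level is a structure relaxed again: reactants and products stand as optimised at B3LYP-D3(BJ)/def2-SVP; lower means more negative or less positive, and a lower member is named only where the two differ by more than 1.0 kcal/mol. The trifluoromethyl member's reaction energy at B3LYP/def2-SVP amounts to 28.0 kcal/mol, the chloro member's to 26.8 kcal/mol; the difference comes to 1.2 kcal/mol, and the lower value belongs to the chloro member. Taken at B3LYP-D3(BJ)/def2-SVP, the reaction energy is 31.3 kcal/mol in the trifluoromethyl member's case and 30.3 kcal/mol in the chloro member's; neither is named as the lower, since 1.0 kcal/mol is too close to call. Subtracting the trifluoromethyl member's reaction energy from the chloro member's gives the energy of a formal exchange: the chloro member's reaction forwards, the trifluoromethyl member's backwards. The shifts from B3LYP/def2-SVP to B3LYP-D3(BJ)/def2-SVP are +3.3 kcal/mol (the trifluoromethyl member) and +3.5 kcal/mol (the chloro member): the difference goes from -1.2 kcal/mol to -1.0 kcal/mol, a change of 0.2 kcal/mol. For 320 pairs from 264 reactions of the class, a pair's difference changes by a median of 0.2 kcal/mol, against 3.9 kcal/mol for a reaction energy alone, both as sizes; in eight pairs out of ten the change is 0.4 kcal/mol or less; of 192 pairs with a lower member at B3LYP/def2-SVP, that member is still the lower at B3LYP-D3(BJ)/def2-SVP in 178, the other one in none, and the call is too close in 14; this pair was itself counted. Given a further pair from this class, carry the difference at B3LYP/def2-SVP over unchanged; eight times out of ten the difference at B3LYP-D3(BJ)/def2-SVP lies within 0.4 kcal/mol of that; of the 192 ranked pairs the ranking survives in 178; for a single reaction energy the median shift is 3.9 kcal/mol, two times the difference's 0.2 kcal/mol or more; agreement between the two settings is counted; the accuracy of either level is a separate matter. Carried over unchanged, this pair's difference would be off by 0.2 kcal/mol, within the 0.4 kcal/mol allowed; the ranking that can be given at B3LYP/def2-SVP, with the chloro member lower, is too close to call at B3LYP-D3(BJ)/def2-SVP.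

How often such an estimate holds was counted on some computed cases of the class; for further cases it may hold less often.

With the geometries unchanged, a better level, ωB97M-V/def2-TZVP, gives reaction energies of +26.4 kcal/mol for the trifluoromethyl member and +27.2 kcal/mol for the chloro member.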